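I start with the drawing. In the ketene `O=[C:4]=[CH:9]F`, C9 carries a fluorine and a hydrogen and is double-bonded to C4. C4 carries the ketene oxygen. In the aldehyde `COC([CH:2]=[O:5])OC`, C2 carries a hydrogen and is double-bonded to O5. Next to C2 sits the acetal carbon with its two methoxy groups. Neither the ketene oxygen nor the acetal carbon stands among the changing bonds.

Now the bonds. Two bonds must form: C9-C2 and C4-O5. C9-C4 drops to a single bond. C2-O5 drops to a single bond. The product `COC(OC)[C@@H:2]1[O:5][C:4](=O)[C@@H:9]1F` holds a four-membered ring. C2, C9, C4 and O5 make up that ring. The fluorine stays on C9. I commit to that reading of the structures.

What would someone make of this with no calculation at hand? From the structures one would expect C4 to be a strongly electrophilic centre. The forecaster reasoned that the fluorine on C9 would make C4 even poorer in electrons. The forecaster thought the acetal group would make O5 a weaker nucleophile and C2 a better electrophile. The lone pair of O5 should still attack C4 as the first event. C4-O5 was expected to form while C9-C2 stayed long. C9 would then swing toward C2, and C9-C2 should close afterward. The forecaster concluded that the path would run in two stages through one saddle. The forecaster judged that the transition state would sit midway along the path. The forecaster reasoned that an uncatalysed cycloaddition of this kind would be demanding in the gas phase.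

So I have four things to test: the height, the sequence, the place of the saddle and the shape of the path. I fix my terms before I walk it. Energies are given in electronic energy at B3LYP-D3(BJ)/def2-SVP in the gas phase, unless something else is named, and a barrier is counted from the complex of the two partners. By bond order is meant the Wiberg bond order in the IAO basis, by charge the IAO charge.

I follow the path from the reactant end. Where does the transition state lie? The transition state lies at 24% of the stretch of the path in which the bonds change. The blind forecast that the transition state would be central does not hold: judged by how far the bond changes have come, the transition state is early.

I stop at that point and look at the two new bonds. At 24% of the stretch of the path in which the bonds change the electronic energy at B3LYP-D3(BJ)/def2-SVP in the gas phase is 14.8 kcal/mol above the complex of the two partners, with C9-C2 at 2.37 Å (bond order 0.22), C4-O5 at 1.87 Å (0.36).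

How high is the climb? The calculation gives a barrier in electronic energy above the complex of the two partners at B3LYP-D3(BJ)/def2-SVP in the gas phase that comes to 14.8 kcal/mol. Beside it stands a barrier in electronic energy above the complex of the two partners at ωB97M-V/def2-TZVP//B3LYP-D3(BJ)/def2-SVP in the gas phase that comes to 17.0 kcal/mol. As for the height, the blind forecast of 30.0 kcal/mol for the barrier in electronic energy above the complex of the two partners at B3LYP-D3(BJ)/def2-SVP in the gas phase lies 15.2 kcal/mol over the calculated value.

Do the two new bonds change together or one after the other? I mark the middle of each change on the path. C4-O5 reaches half of its change at 32% of the stretch of the path in which the bonds change. C9-C2 reaches half of its change at 39% of that stretch. The blind forecast that C4-O5 would change before C9-C2 along the path has the numbers leaning in its favour: they put C4-O5 ahead, though not by enough on every measure for a firm call.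

I walk on toward the product end and check the same two bonds again. At 75% of the stretch of the path in which the bonds change the electronic energy at B3LYP-D3(BJ)/def2-SVP in the gas phase is 15.4 kcal/mol below the complex of the two partners, with C9-C2 at 1.70 Å (bond order 0.86), C4-O5 at 1.40 Å (0.94).

One test remains, and I take the path as a whole. For its shape, the blind forecast that the path would run in two stages does not hold: along the path the bonds change in one stage.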